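The nitrone `C/[CH:1]=[N+:4](/C)[O-:8]` carries a hydrogen and a methyl group on C1, a methyl group and the formal positive charge on N4, and the formal negative charge on O8. The imine `C/[N:5]=[CH:3]/CC(F)F` has a methyl group on N5, and C3 bears a hydrogen and a methylene group that leads to a difluoromethyl end. Drawn with its labels, the reaction is `C/[CH:1]=[N+:4](/C)[O-:8].C/[N:5]=[CH:3]/CC(F)F>>C[C@H:1]1[N:4](C)[O:8][N:5](C)[C@@H:3]1CC(F)F`. The step drawn here, read from left to right, is a 1,3-dipolar cycloaddition of a nitrone to an imine. This way round is one of two ways in which these two partners could add; calculation alone does not settle which way such partners take in an experiment. The nitrone offers C1 and O8 as the two ends of the chain C1, N4, O8; the imine offers C3 and N5 as the two ends of its double bond. C1-C3 forms between the two carbons, and O8-N5 forms between the oxygen of the nitrone and the nitrogen of the imine. C1-N4 drops to a single bond, and C3-N5 drops to a single bond. The product `C[C@@H:1]1[C@@H:3](CC(F)F)[N:5](C)[O:8][N:4]1C` is a neutral five-membered ring with its oxygen between two nitrogens, and C1 and C3, now joined, are stereocentres as drawn. The geometries come from B3LYP-D3(BJ)/def2-SVP; the barriers, electronic energies in the gas phase, count from the separated molecules. This step's barrier reads 18.2 kcal/mol at B3LYP-D3(BJ)/def2-SVP and 25.1 kcal/mol at B3LYP-D3(BJ)/def2-TZVP, a move by +6.9 kcal/mol. In its class the 65 steps computed alike have a median move of +5.2 kcal/mol; eight of ten of those steps lie between +4.1 kcal/mol and +6.7 kcal/mol: this step lies over the upper end of that span. The barrier at B3LYP-D3(BJ)/def2-TZVP of a next step computed alike is estimated by its barrier at B3LYP-D3(BJ)/def2-SVP with the class's median added, give or take 1.5 kcal/mol: no fewer than eight of ten counted steps lay within the allowance. Left as they are, this step's two barriers are 6.9 kcal/mol apart; the median puts the sum at 23.4 kcal/mol, a distance of 1.7 kcal/mol: outside the allowance. This step is not among the 65 steps counted.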